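`CO[C:3]1=[C:9](OC)[C@@H:6](C)[C:2]1=O`

Notes to self on this one, starting from the drawing. The reactant holds a four-membered ring. Going round it: C2, C3, C9, C6, then back to C2. C2 is the carbonyl carbon, with its oxygen double-bonded and no other group on it. C3 sits next to it and carries a methoxy group. C3 is joined by the drawn double bond to C9, which carries the second methoxy group. C6 links C9 back to C2 and carries a methyl group and one hydrogen, so it is the only saturated ring carbon.

The whole step as drawn: `CO[C:3]1=[C:9](OC)[C@@H:6](C)[C:2]1=O>>CO[C:3](/[C:9](OC)=[CH:6]\C)=[C:2]=O`. One convention for everything below: by bond order is meant the Wiberg bond order in the IAO basis.

Now compare the two sides atom by atom. C2-C6 breaks, and the ring is gone. C2-C3 rises to a double bond, which leaves C2 with two double bonds, one to oxygen and one to C3. C9-C6 rises to a double bond. C3-C9 drops to a single bond. On the right-hand side, C3 keeps its methoxy group at the end of the ketene unit. C9 keeps its methoxy group on the new double bond, and the methyl group stands on the other end of that double bond.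

As drawn, from left to right, this step is an electrocyclic ring opening of a cyclobutenone to a vinylketene.

From the structures alone, the forecaster expected the two methoxy groups to help. The methoxy group on C3 should donate into the cumulated system. The methoxy group on C9 should end up on an enol ether carbon conjugated with the ketene. Both were expected to lower the energy of the developing vinylketene and of the transition state leading to it. That should bring the barrier beneath that of an unsubstituted cyclobutenone. The methyl group on C6 was expected to help slightly. The transition state should be central, with C2-C6 stretched and the new conjugation only partly developed. The forecaster reasoned that bond breaking and electron reorganisation would be coupled in a single pericyclic motion, so the path should run as one smooth stage.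

Now the path itself, with the ring bond as the thing to watch. What follows is electronic energy at B3LYP-D3(BJ)/def2-SVP in the gas phase wherever nothing else is named, with each barrier counted from the minimum at the reactant end of the path.

On the climb, the atoms to look at are C2 and C6: at 25% of the stretch of the path in which the bonds change the electronic energy at B3LYP-D3(BJ)/def2-SVP in the gas phase is 22.1 kcal/mol above the minimum at the reactant end of the path, with C2-C6 at 1.89 Å (bond order 0.66).

Where does the saddle point come? The transition state comes at 56% of the stretch of the path in which the bonds change.

Take the breaking bond on its own: C2-C6 is half changed at 43% of that stretch.

The blind forecast that the transition state would be central does not hold: judged by how far the bond changes have come, the transition state is late.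

How high is the saddle point? The calculation puts it at a barrier in electronic energy above the minimum at the reactant end of the path at B3LYP-D3(BJ)/def2-SVP in the gas phase that comes to 30.2 kcal/mol.

Right beside it stands a barrier in electronic energy above the minimum at the reactant end of the path at ωB97M-V/def2-TZVP//B3LYP-D3(BJ)/def2-SVP in the gas phase that comes to 33.9 kcal/mol.

For the height, the blind forecast of 26.0 kcal/mol for the barrier in electronic energy above the minimum at the reactant end of the path at B3LYP-D3(BJ)/def2-SVP in the gas phase lies 4.2 kcal/mol under the calculated value.

And the profile from one end to the other? As for its shape, the blind forecast that the path would run in one stage holds: the path has a single stage.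

Past the saddle point, the same two atoms are the ones to look at again: at 96% of the stretch of the path in which the bonds change the electronic energy at B3LYP-D3(BJ)/def2-SVP in the gas phase is 23.6 kcal/mol above the minimum at the reactant end of the path, with C2-C6 at 2.67 Å (bond order 0.10).

At 96% of that stretch the path is not yet at its end: the energy there lies 4.7 kcal/mol above the minimum at the product end of the path. The calculation gives a reaction energy in electronic energy between the minima at the two ends of the path at B3LYP-D3(BJ)/def2-SVP in the gas phase that comes to 18.9 kcal/mol.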